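`COC(=O)C[N+:2](=[CH2:3])[O-:4].CNC(=O)[CH:8]=[CH2:5]`

The ring in which the bonds change has five atoms at the saddle point, C3, N2, O4, C5 and C8, in the step `COC(=O)C[N+:2](=[CH2:3])[O-:4].CNC(=O)[CH:8]=[CH2:5]>>CNC(=O)[C@H:8]1[CH2:3][N:2](CC(=O)OC)[O:4][CH2:5]1`. As drawn, from left to right, this step is a 1,3-dipolar cycloaddition of a nitrone to an alkene.

In `[CH2:3]=[N+:2]([O-:4])CC(=O)OC`, N2 carries the positive formal charge and O4 the negative one. N2 is double-bonded to the methylene carbon C3, singly bonded to O4, and also carries the side chain with the ester group. In `[CH2:5]=[CH:8]C(=O)NC`, C8 bears the methylcarbamoyl group and is double-bonded to the methylene end C5. Read from the drawn structures, two new bonds are needed: C3-C8 forms and O4-C5 forms. C3-N2 drops to a single bond, and C8-C5 drops to a single bond. The product `CNC(=O)[C@@H:8]1[CH2:5][O:4][N:2](CC(=O)OC)[CH2:3]1` is a five-membered ring in which N2 keeps the side chain with the ester group and C8 keeps the methylcarbamoyl group.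

The saddle point is exo, with the amide carbonyl group s-trans to the reacting C8-C5 double bond. It and the minima on both sides were optimised at B3LYP-D3(BJ)/def2-SVP in gas phase, and each other level in this discussion is a single point on those geometries. How high is the barrier at the geometry's own level? What does a change of level do to that number for this one saddle point? And how large is the reaction energy at each level?

Unless something else is named, barriers are counted from the separated molecules and given in electronic energy, in the gas phase, at B3LYP-D3(BJ)/def2-SVP. Two single-point levels stand beside the geometry's own. Taking the first of them, from B3LYP-D3(BJ)/def2-SVP to ωB97M-V/def2-TZVP//B3LYP-D3(BJ)/def2-SVP the barrier, counted from the separated molecules, rises by 5.8 kcal/mol; both barriers are in electronic energy in the gas phase. Next in line, from B3LYP-D3(BJ)/def2-SVP to ωB97X-D/6-311+G(d,p)//B3LYP-D3(BJ)/def2-SVP the barrier, counted from the separated molecules, rises by 6.0 kcal/mol; both barriers are in electronic energy in the gas phase. Now the barriers themselves: on the geometries optimised at B3LYP-D3(BJ)/def2-SVP, the saddle point's and those of the minima on both sides, the barrier in electronic energy above the separated molecules in the gas phase comes to 3.4 kcal/mol at B3LYP-D3(BJ)/def2-SVP, 9.2 kcal/mol at ωB97M-V/def2-TZVP and 9.4 kcal/mol at ωB97X-D/6-311+G(d,p).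

There remains the step as a whole, from the two separate molecules to the ring. The calculation gives a reaction energy of -36.5 kcal/mol in electronic energy between the separate, relaxed molecules of the two sides at B3LYP-D3(BJ)/def2-SVP in the gas phase. Beside it stands a reaction energy of -39.3 kcal/mol in electronic energy between the separate, relaxed molecules of the two sides at ωB97M-V/def2-TZVP//B3LYP-D3(BJ)/def2-SVP in the gas phase. The remaining single points give a reaction energy of -37.9 kcal/mol in electronic energy between the separate, relaxed molecules of the two sides at ωB97X-D/6-311+G(d,p)//B3LYP-D3(BJ)/def2-SVP in the gas phase.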